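Drawn out, the reaction `FC(F)(F)[C:8]([CH:5]=[C:7]=[O:2])=[O:4].CS[C:1]#[CH:3]>>CS[c:1]1[o:4][c:8](C(F)(F)F)[cH:5][c:7](=[O:2])[cH:3]1` places a methylthio group on the alkyne carbon C1, a hydrogen on the alkyne carbon C3, and a trifluoromethyl group on C8, the carbonyl carbon that bears O4. The ketene carbon C7 bears O2 and is joined to C5. Two new bonds form, O4-C1 and C7-C3. The product is a six-membered ring. In the drawing, C8-C5 gains double-bond character and O4-C8 and C5-C7 each drop to a single bond, while the triple bond C1-C3 becomes a ring double bond. The companion reaction starts from `[CH:3]#[C:1]C`: a methyl group stands on C1 in place of the methylthio group, and everything else stays as drawn. The changed group thus sits directly on an atom that gains a bond, O4-C1, and C3 is the neighbour of the atom that bears it.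

What does this exchange on C1 do to the barrier? And what happens at the transition state to the bond at C1, and to the bond at C3? The level is ωB97M-V/def2-TZVP//B3LYP-D3(BJ)/def2-SVP in the gas phase and the energies are given in electronic energy, unless something else is named; a barrier is counted from the separated molecules. For the barrier itself, from the methylthio member to the methyl member the barrier in electronic energy above the separated molecules at ωB97M-V/def2-TZVP//B3LYP-D3(BJ)/def2-SVP in the gas phase goes up by 7.6 kcal/mol, from 9.8 kcal/mol to 17.4 kcal/mol.

The transition states are compared through bond order: by bond order is meant the Wiberg bond order in the IAO basis, at B3LYP-D3(BJ)/def2-SVP. In the calculation, the transition state is early in both members. The bond that starts at the substituted carbon is O4-C1, and here the share of its change in bond order that O4-C1 has made at the transition state of the methylthio member, 1%, is smaller than that at the transition state of the methyl member, 10%. At the neighbouring carbon stands C7-C3, where the share of its change in bond order that C7-C3 has made at the transition state of the methyl member, 38%, is larger than that at the transition state of the methylthio member, 28%. Which bond has come further within each structure? C7-C3 is further along than O4-C1 at the transition state of the methylthio member, and C7-C3 is further along than O4-C1 at the transition state of the methyl member. Over the pair of new bonds, the mean share of their change in bond order that the two forming bonds have made at the transition state of the methyl member, 24%, is larger than that at the transition state of the methylthio member, 14%. How evenly do the two bonds change? The synchronicity at the transition state of the methyl member, 0.40, is larger than that at the transition state of the methylthio member, 0.04.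

Each step ends in a ring that carries the group of its alkyne on C1, as in `Cc1cc(=O)cc(C(F)(F)F)o1`. For these end points, the reaction energy in electronic energy between the separate, relaxed molecules of the two sides at ωB97M-V/def2-TZVP//B3LYP-D3(BJ)/def2-SVP in the gas phase for the methylthio member, -57.1 kcal/mol, is higher than that for the methyl member, -58.6 kcal/mol. One further pair of barriers comes from the method used for the geometries. The barrier in electronic energy above the separated molecules at B3LYP-D3(BJ)/def2-SVP in the gas phase for the methyl member, 9.8 kcal/mol, is higher than that for the methylthio member, 2.1 kcal/mol.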